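What sits on the reacting atoms? The dipole `Cl[C:3]#[N+:2][O-:9]` is a chain of three atoms, C3, N2 and O9. C3 carries a chlorine, N2 bears the formal positive charge and O9 the formal negative charge. The partner `O=C1CCC[CH:5]=[C:7]1Cl` is a six-membered ring with a carbonyl group and one carbon-carbon double bond, C5-C7. C5 carries a hydrogen and is joined to a ring methylene group. C7 carries a chlorine and is joined to the carbonyl carbon.

Where is the fork? The dipole can lie across C5-C7 in two ways. On path 1 the bonds C3-C5 and O9-C7 form, which gives `O=C1CCC[C@H:5]2[C:3](Cl)=[N:2][O:9][C@@:7]12Cl`. On path 2 the bonds C3-C7 and O9-C5 form, which gives `O=C1CCC[C@@H:5]2[O:9][N:2]=[C:3](Cl)[C@:7]12Cl`. In either product the new ring has five atoms, C7 has four substituents other than hydrogen, and the chlorine of C3 stays on a carbon-nitrogen double bond.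

What would one expect from the structures alone? The forecaster reasoned that the carbon end of the dipole, loaded with its own chlorine, would seek the alkene carbon with the fewest neighbours. It reasoned that bringing C3 onto C7 would push two chlorines and the carbonyl oxygen into close contact, while the slim oxygen end should tolerate C7. The forecaster argued that the carbonyl group should make C5 the electrophilic end of the alkene, and, mistakenly, that the dipole carbon should pair best with such a carbon; the nucleophilic end of a nitrile oxide is in fact the oxygen. The forecaster thought that the chlorine on C7 could offset part of this supposed preference. The forecaster expected that path 1 would have the lower barrier.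

For the energies a convention is needed: the level is ωB97M-V/def2-TZVP//B3LYP-D3(BJ)/def2-SVP in the gas phase and the energies are given in electronic energy, unless something else is named; a barrier is counted from the separated molecules. On the two barriers, the blind forecast that path 1 would have the lower barrier does not hold: the barrier in electronic energy above the separated molecules at ωB97M-V/def2-TZVP//B3LYP-D3(BJ)/def2-SVP in the gas phase on path 2, 7.8 kcal/mol, and that on path 1, 8.7 kcal/mol, are about the same.

How wide is the gap between them? In the calculation the barrier in electronic energy above the separated molecules at ωB97M-V/def2-TZVP//B3LYP-D3(BJ)/def2-SVP in the gas phase of path 1 and that of path 2 lie 0.9 kcal/mol apart, which counts as about the same.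

What does each saddle point look like? In both, the reacting atoms form a ring of five atoms. The optimised structure of the one shows lengths of 2.19 Å for C3-C5 and 2.55 Å for O9-C7 at the transition state of path 1. That of the other shows lengths of 2.28 Å for C3-C7 and 2.24 Å for O9-C5 at the transition state of path 2.

How far have the new bonds come? For this, bond orders are Wiberg bond orders in the IAO basis, at B3LYP-D3(BJ)/def2-SVP. By that count C3-C5 stands at 29% of its change in bond order at the transition state of path 1, and O9-C7 stands at 14% of its change in bond order. On the other route C3-C7 stands at 25% of its change in bond order at the transition state of path 2, and O9-C5 stands at 27% of its change in bond order. The calculation adds that at the transition state of path 2, O9-C5 and C3-C7 are about equally far along. As for the place of the saddle points along the way, the transition state is early in both paths.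

What lies beyond the saddle points? For the two products, the reaction energy in electronic energy between the separate, relaxed molecules of the two sides at ωB97M-V/def2-TZVP//B3LYP-D3(BJ)/def2-SVP in the gas phase on path 1, -56.7 kcal/mol, is lower than that on path 2, -54.0 kcal/mol.

What do the barriers look like at the level of the geometries themselves? There the barrier in electronic energy above the separated molecules at B3LYP-D3(BJ)/def2-SVP in the gas phase on path 2, 3.3 kcal/mol, and that on path 1, 2.7 kcal/mol, are about the same.

Which route does that leave? By the computed barriers, path 2 and path 1 lie too close to name a winner.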